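`[CH:2]#[CH:1].c1ccc(O[BH:8]Oc2ccccc2)cc1`

Study notes, for later me. At the reactant end every bond is as drawn: two carbons, C1 and C2, joined by a triple bond, each with its own hydrogen, and separately a boron, B8, holding two phenoxy groups through their oxygens and one hydrogen, H8. The whole step with its labels: `[CH:2]#[CH:1].c1ccc(O[BH:8]Oc2ccccc2)cc1>>c1ccc(O[B:8](Oc2ccccc2)[CH:2]=[CH2:1])cc1`. The step drawn here, read from left to right, is a hydroboration of an alkyne by a free monomeric borane, boron and hydrogen adding to one side over four centres.

Reading the two sides against each other, two bonds form, C2-B8 and C1-H8, and one breaks, B8-H8. H8 moves from B8 to C1, and B8 gains C2 as a neighbour. C2-C1 is drawn triple on the left and double on the right. The two phenoxy groups stay on B8 in the drawing, and their rings look the same on both sides. On the right, C1 holds two hydrogens, C2 holds one hydrogen, and B8 has two oxygens and C2 as its neighbours. What the drawing leaves open concerns the path: where the transition state lies, how high it stands, and how the bond changes are spaced.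

For reading the bonds, the bond orders are of Wiberg's kind, in the IAO basis and the charges are IAO charges. For the heights, unless something else is named, barriers are counted from the complex of the two partners and given in electronic energy, in the gas phase, at B3LYP-D3(BJ)/def2-SVP.

Look at B8 and C2, then at H8 and C1. In the calculation, 2% into the stretch of the path in which the bonds change, the electronic energy at B3LYP-D3(BJ)/def2-SVP in the gas phase stands at 16.6 kcal/mol above the complex of the two partners; C2-B8 is 2.37 Å long (bond order 0.14), C1-H8 is 2.41 Å long (0.00), B8-H8 is 1.20 Å long (0.93).

Where does the transition state lie on this path? The transition state lies at 50% of the stretch of the path in which the bonds change. How high is the climb to it? The calculation gives a barrier of 28.0 kcal/mol in electronic energy above the complex of the two partners at B3LYP-D3(BJ)/def2-SVP in the gas phase. Beside that stands a barrier of 29.5 kcal/mol in electronic energy above the complex of the two partners at ωB97M-V/def2-TZVP//B3LYP-D3(BJ)/def2-SVP in the gas phase.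

How far along is the transition state, measured by bond order? At the transition state the three forming and breaking bonds stand, on average, at 32% of their change in bond order; under 40% counts as early and over 60% as late, so it is early; the per cent of the stretch measures something else, the place on the way. Which of the two new bonds has come further at that point? C2-B8 is further along than C1-H8 at the transition state. And B8-H8, the bond that breaks, against C2-B8? At the transition state, B8-H8 is less advanced than C2-B8.

Do the bonds change together or one after the other? Along the path C1-H8 lags behind C2-B8. Where does each bond pass the midpoint of its change? C2-B8 reaches half of its change at 47% of the stretch of the path in which the bonds change; C1-H8 reaches half of its change at 64% of that stretch; B8-H8 reaches half of its change at 62% of that stretch. The path runs in one stage.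

Next, read C2-B8, C1-H8 and B8-H8 once again. On the computed path, 76% into the stretch of the path in which the bonds change, the electronic energy at B3LYP-D3(BJ)/def2-SVP in the gas phase stands at 4.1 kcal/mol above the complex of the two partners; C2-B8 is 1.57 Å long (bond order 0.87), C1-H8 is 1.17 Å long (0.71), B8-H8 is 1.56 Å long (0.20). At 76% of that stretch the path is not yet at its end: the energy there lies 53.9 kcal/mol above the minimum at the product end of the path. The drawn step has a reaction energy that comes to -49.8 kcal/mol in electronic energy between the minima at the two ends of the path at B3LYP-D3(BJ)/def2-SVP in the gas phase.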